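What did the forecaster have to go on? It had the drawn structures, the list of bonds that change, the method and the medium. It had no energy, no length and no bond order. The reactant is `CC1(N=C=O)OC1(N)O`, with labels `C[C:2]1([N:4]=[C:5]=O)[O:3][C:8]1(O)[NH2:6]`. C2, O3 and C8 make a three-membered ring. C2 carries a methyl group and the isocyanate group, whose nitrogen is N4 and whose carbon is C5. C8 carries a hydroxyl group and the amino nitrogen N6. The product is `C/[C:2](=[N:4]/[C:5]([NH2:6])=O)[C:8](=[O:3])O`. To get there, C5-N6 forms, C2-O3 breaks and C8-N6 breaks.

The forecaster reasoned that N6 would act as the nucleophile and C5 as the electrophilic centre. It thought that the short chain of atoms between them should keep the two close. The forecaster pictured a shift of N6 from C8 to C5 that would be evenly balanced between the two carbons, and it expected the new bond to C5 to be somewhat longer at the saddle point than the stretched bond to C8. The pairing of amine and isocyanate should, in the forecaster's view, keep the climb in check. The forecaster argued that the ring opening in the same step and the alignment in a small cyclic arrangement would add to the cost. On the position of the saddle point, the forecaster reasoned that the release of energy would be offset by the several bond changes happening at once, so it guessed a central transition state.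

What has to be known first is the geometry at the saddle point, where the reacting atoms form a ring of six. How long is the new bond there? The optimised structure has C5-N6 measuring 1.97 Å at the transition state, on the way to C5-N6 measuring 1.35 Å at the product end of the path. The blind forecast of 1.90 Å for C5-N6 at the transition state is 0.07 Å shorter than the calculated value and counts as a hit.

And the bond that N6 must give up? It starts as C8-N6 measuring 1.42 Å at the reactant end of the path, and the saddle point shows C8-N6 measuring 1.48 Å at the transition state. For this length, the forecast of 1.75 Å for C8-N6 is 0.27 Å longer than the calculated value.

What of the ring bond? The computed geometries have C2-O3 measuring 1.45 Å at the reactant end of the path and C2-O3 measuring 1.92 Å at the transition state.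

Lengths alone do not tell how far each bond has gone, and a second measure is needed. A word on definitions: the charges are IAO charges and the bond orders are of Wiberg's kind, in the IAO basis, at B3LYP-D3(BJ)/def2-SVP. By this measure C5-N6 has covered 30% of the way to its product bond order at the transition state, and C8-N6 has covered 13% of the way to its product bond order. For the ring bond, C2-O3 has covered 53% of the way to its product bond order. Side by side, the bond order of C8-N6 at the transition state, 0.90, is larger than that of C2-O3, 0.44. As for the sequence, along the path C2-O3 changes before C5-N6, and along the path C8-N6 lags behind C2-O3. Does the path pause anywhere? Along the path the bonds change in one stage. The calculation also assigns a synchronicity of 0.67 at the transition state.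

Where does charge move? On the ring oxygen there is a charge of -0.44 e on O3 at the reactant end of the path and a charge of -0.58 e on O3 at the transition state. The amino nitrogen carries a charge of -0.55 e on N6 at the reactant end of the path and a charge of -0.43 e on N6 at the transition state.

How far along is the saddle point as a whole? On average the three forming and breaking bonds stand at 32% of their change in bond order. On that question of position, the blind forecast that the transition state would be central does not hold: the transition state is early.

The energies remain, and they need a convention: unless something else is named, an energy here is an electronic energy at M06-2X/def2-TZVP on geometries from B3LYP-D3(BJ)/def2-SVP in the gas phase, and a barrier is counted from the minimum at the reactant end of the path. The step ends with a -26.8 kcal/mol reaction energy in electronic energy between the minima at the two ends of the path at M06-2X/def2-TZVP//B3LYP-D3(BJ)/def2-SVP in the gas phase. How high is the climb? In the calculation it is a barrier in electronic energy above the minimum at the reactant end of the path at M06-2X/def2-TZVP//B3LYP-D3(BJ)/def2-SVP in the gas phase that comes to 20.1 kcal/mol. Here the blind forecast of 30.0 kcal/mol for the barrier in electronic energy above the minimum at the reactant end of the path at M06-2X/def2-TZVP//B3LYP-D3(BJ)/def2-SVP in the gas phase lies 9.9 kcal/mol over the calculated value.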